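Let us start with the ring at the saddle point of this step, `C/[CH:3]=[N:4]\[CH3:6].C/[N:1]=[CH:5]/C>>C[NH:1][CH:5](C)[CH:3](C)[N:4]=[CH2:6]`: six reacting atoms, running N1, C5, C3, N4, C6, H6 and back to N1.

Now we read the drawing around that ring. `C/[CH:3]=[N:4]\[CH3:6]` carries the double bond between C3 and N4, and C6 is the methyl carbon on N4, with H6 as one of its three hydrogens. `C/[CH:5]=[N:1]/C` carries the double bond between N1 and C5, and each of those two atoms holds a methyl group. On the other side of the arrow stands `[CH2:6]=[N:4][CH:3](C)[CH:5](C)[NH:1]C`. Two bonds form: C5-C3 is the new bond between the two molecules, and N1-H6 forms as well. C6-H6 breaks. C5-N1 drops to a single bond, C3-N4 drops to a single bond, and C6-N4 rises to a double bond.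

We take the saddle point and the minima on both sides as optimised at B3LYP-D3(BJ)/def2-SVP, and every other level here is a single point on those geometries. What does it cost to reach this ring from the two molecules? And how far does that number differ from level to level, with the geometries kept?

Unless something else is named, an energy here is an electronic energy at B3LYP-D3(BJ)/def2-SVP in the gas phase, and a barrier is counted from the separated molecules.

We take the shifts ahead of the barriers themselves. What does the dispersion term do at this saddle point? At B3LYP-D3(BJ)/def2-SVP, in electronic energy, the D3(BJ) dispersion term lowers the barrier, counted from the separated molecules, by 8.8 kcal/mol. What happens on moving to M06-2X/def2-TZVP? Set against B3LYP-D3(BJ)/def2-SVP, M06-2X/def2-TZVP//B3LYP-D3(BJ)/def2-SVP raises the barrier, counted from the separated molecules, by 6.8 kcal/mol, both in electronic energy in the gas phase. And on moving to ωB97M-V/def2-TZVP? Set against B3LYP-D3(BJ)/def2-SVP, ωB97M-V/def2-TZVP//B3LYP-D3(BJ)/def2-SVP raises the barrier, counted from the separated molecules, by 9.1 kcal/mol, both in electronic energy in the gas phase.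

Now the barriers, in that same order. Reaching the saddle point takes a barrier of 24.9 kcal/mol in electronic energy above the separated molecules at B3LYP-D3(BJ)/def2-SVP in the gas phase. Removing the dispersion term leaves a barrier of 33.7 kcal/mol in electronic energy above the separated molecules at B3LYP/def2-SVP//B3LYP-D3(BJ)/def2-SVP in the gas phase. Next comes a barrier of 31.7 kcal/mol in electronic energy above the separated molecules at M06-2X/def2-TZVP//B3LYP-D3(BJ)/def2-SVP in the gas phase. We end on a barrier of 34.0 kcal/mol in electronic energy above the separated molecules at ωB97M-V/def2-TZVP//B3LYP-D3(BJ)/def2-SVP in the gas phase.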